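The bonds to be made and broken are read from `COCN1[CH2:7][CH:6]=[CH:3][CH2:4]1>>COCn1[cH:7][cH:6][cH:3][cH:4]1.[H][H]`: H7-H4 forms, H7-C7 breaks and C4-H4 breaks. As drawn, from left to right, this step is a loss of dihydrogen from a five-membered ring (a 1,4-elimination across the ring). The left side is a single molecule, `COCN1[CH2:7][CH:6]=[CH:3][CH2:4]1`: a five-membered ring of one nitrogen and four carbons, with a methoxymethyl group on the nitrogen. The right side holds two molecules, the methoxymethyl-substituted pyrrole `COCn1[cH:7][cH:6][cH:3][cH:4]1` and dihydrogen `[H][H]`. In the reactant, H7 is drawn on C7 and H4 on C4. C7 and C4 are both bonded directly to the ring nitrogen, and each carries a second hydrogen besides the one that leaves. C7 is also bonded to C6, and C4 to C3. Written with localised bonds, the product ring has C6-C3 dropped to a single bond, and C7-C6 and C3-C4 risen to double bonds. Both levels are run on one set of geometries, from B3LYP-D3(BJ)/def2-SVP; by reaction energy is meant the difference between the separate, relaxed molecules of the two sides; electronic energies in the gas phase are used throughout. At B3LYP/def2-SVP this step's reaction energy is 4.4 kcal/mol; at B3LYP-D3(BJ)/def2-SVP it is 5.3 kcal/mol: the reaction energy shifts by +0.9 kcal/mol. Among the 210 steps counted for this class, shifts run from +1.4 kcal/mol to +2.1 kcal/mol in eight cases of ten, with a median of +1.7 kcal/mol; this step, one of those counted, lies under that span. For a further step of this class, the reaction energy at B3LYP-D3(BJ)/def2-SVP is estimated as the one at B3LYP/def2-SVP plus 1.7 kcal/mol, allowing 0.4 kcal/mol, that span's farthest reach from its median; such a margin covers the move from one level to the other and says nothing of the error left at the second. Worked on this step, 4.4 kcal/mol plus 1.7 kcal/mol makes 6.1 kcal/mol; the value computed at B3LYP-D3(BJ)/def2-SVP is 5.3 kcal/mol; the difference, 0.8 kcal/mol, is outside the margin.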